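`F[C:4]([CH:8]=[CH2:3])=[CH2:6].O=C1C=C(Br)C(=O)[CH:1]=[CH:7]1>>O=C1C=C(Br)C(=O)[C@@H:1]2[CH2:6][C:4](F)=[CH:8][CH2:3][C@H:7]12`

`Cl[C:4]([CH:8]=[CH2:3])=[CH2:6].O=C1C=C(Br)C(=O)[CH:1]=[CH:7]1>>O=C1C=C(Br)C(=O)[C@@H:1]2[CH2:6][C:4](Cl)=[CH:8][CH2:3][C@H:7]12`

As drawn, from left to right, either reaction is a Diels-Alder reaction.

The fluoro member and the chloro member share their dienophile, a bromobenzoquinone: a six-membered ring with two carbonyl groups, one carbon-carbon double bond that bears the bromine atom, and a second one, C7-C1, that bears hydrogens alone. The bromine stands on a ring carbon outside the reacting atoms. The other partner in each case is a halogen-bearing butadiene, with the four carbons C6, C4, C8 and C3 in a chain. The bond changes are the same in both reactions. C3-C7 forms and C6-C1 forms, so a new six-membered ring closes through C1, C6, C4, C8, C3 and C7. C3-C8, C4-C6 and C7-C1 each drop to a single bond, and C8-C4 rises to a double bond. No link between two atoms is lost. The one group that is changed is the halogen on C4: fluorine in the fluoro member, chlorine in the chloro member. C4 is an inner carbon of the diene; it forms no new bond itself and stands next to C6, which does. Each product consists of two fused six-membered rings, with the halogen still on C4 and the bromine and both carbonyl groups still in the quinone ring.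

The geometries come from the gas phase for both media; a gap is called only where it is larger than 1.0 kcal/mol; for either member a barrier is the height above the separated molecules; the kind of energy and the level stay the same throughout: electronic energy, at B3LYP-D3(BJ)/def2-SVP. Each member's transition state is the exo one; the endo paths are not compared here.

In the gas phase one finds a barrier of 10.7 kcal/mol for the fluoro member and of 9.6 kcal/mol for the chloro member; the chloro member's is the lower by 1.1 kcal/mol.

The barriers in a conductor-like polarizable continuum model of acetonitrile are 9.8 kcal/mol for the fluoro member and 8.8 kcal/mol for the chloro member: the two lie 1.0 kcal/mol apart, too close to call.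

The change from the gas phase to the conductor-like model of acetonitrile moves the fluoro member's barrier by -0.9 kcal/mol and the chloro member's by -0.8 kcal/mol; taken as the chloro member's barrier less the fluoro member's, the gap is -1.1 kcal/mol in the gas phase and -1.0 kcal/mol in the conductor-like model of acetonitrile, a move of 0.1 kcal/mol.

Among 3,459 counted pairs that 3,704 reactions of the class form, a single barrier moves by a median of 0.8 kcal/mol, the gap of a pair by a median of 0.4 kcal/mol, signs left aside; eight of ten gaps stay within 1.0 kcal/mol; 2,014 of the pairs have a gap that is called in the gas phase: in the conductor-like model of acetonitrile the order is kept in 1,714 of these, turned round in 3 and too close to call in 297; this pair is among those counted.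

For a further pair of this class, the gap in the conductor-like model of acetonitrile is usually found within 1.0 kcal/mol of the gap in the gas phase; the barriers themselves move at least twice as far: 0.8 kcal/mol in the median against 0.4 kcal/mol; none of these numbers says how accurate the continuum model is.

For this pair the gap's move is 0.1 kcal/mol: within the 1.0 kcal/mol that covers eight cases of ten; and the order that is called in the gas phase cannot be called in the conductor-like model of acetonitrile.

How often such an estimate holds was counted on some computed cases of the class; for further cases it may hold less often.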